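`O=C(C(F)(F)F)[C:9]1=[CH:1]CCC[C@@H:8]1[N:4]=[N+:6]=[N-:5]`

Two bonds are at stake on the whiteboard, and we write them down straight away: N5-C1 has to form and N4-C8 has to break, in `O=C(C(F)(F)F)[C:9]1=[CH:1]CCC[C@@H:8]1[N:4]=[N+:6]=[N-:5]>>O=C(C(F)(F)F)[C:9]1=[CH:8]CCC[C@H:1]1[N:5]=[N+:6]=[N-:4]`. Let us read the drawing slowly. The ring has six carbon atoms. C8 carries the azide through N4, C9 carries the trifluoroacetyl group, and C1 is the ring carbon double-bonded to C9. N5 is the free end of the azide on the left-hand side, and N4 is the free end on the right-hand side. In the same step, C9-C1 drops to a single bond and C8-C9 rises to a double bond.

As drawn, from left to right, this step is a [3,3]-sigmatropic shift of an allylic azide (Winstein rearrangement). The two sides of this step are mirror images of one molecule, which a drawing without stereo marks does not show: the step is degenerate.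

Now we put our questions on the board. How high is the saddle point that lies between the two sides? From which point do we count it? And when we keep the same structures and change only the method, or place a continuum around them, how far does the number move?

We settle our ground rule before we touch an energy: the level is ωB97M-V/def2-TZVP//B3LYP-D3(BJ)/def2-SVP in the gas phase and the energies are given in electronic energy, unless something else is named; a barrier is counted from the reactant at its lowest located minimum. For the saddle point, the calculation gives a barrier in electronic energy above the reactant at its lowest located minimum at ωB97M-V/def2-TZVP//B3LYP-D3(BJ)/def2-SVP in the gas phase that comes to 27.9 kcal/mol.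

Now the starting point of the count. The reactant end of the path has a minimum of its own, and from there we write down a barrier in electronic energy above the minimum at the reactant end of the path at ωB97M-V/def2-TZVP//B3LYP-D3(BJ)/def2-SVP in the gas phase that comes to 27.1 kcal/mol.

Next we hold the optimised structures fixed and turn to the other methods on the board. Side by side, the barrier in electronic energy above the reactant at its lowest located minimum in the gas phase, always with the saddle point and the minima on both sides as optimised at B3LYP-D3(BJ)/def2-SVP, comes to 25.8 kcal/mol at B3LYP-D3(BJ)/def2-SVP, 23.0 kcal/mol at B3LYP-D3(BJ)/6-31G(d), 28.9 kcal/mol at M06-2X/def2-TZVP, 31.6 kcal/mol at ωB97X-D/def2-SVP and 27.9 kcal/mol at ωB97M-V/def2-TZVP.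

We can also read each entry against the level that produced the geometries. Taking the entries in turn, going from B3LYP-D3(BJ)/def2-SVP to B3LYP-D3(BJ)/6-31G(d)//B3LYP-D3(BJ)/def2-SVP, in electronic energy in the gas phase, lowers the barrier, counted from the reactant at its lowest located minimum, by 2.8 kcal/mol. On the next line, going from B3LYP-D3(BJ)/def2-SVP to M06-2X/def2-TZVP//B3LYP-D3(BJ)/def2-SVP, in electronic energy in the gas phase, raises the barrier, counted from the reactant at its lowest located minimum, by 3.1 kcal/mol. And on the line below it, going from B3LYP-D3(BJ)/def2-SVP to ωB97X-D/def2-SVP//B3LYP-D3(BJ)/def2-SVP, in electronic energy in the gas phase, raises the barrier, counted from the reactant at its lowest located minimum, by 5.8 kcal/mol.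

Last come the continuum models, three entries in all. With the first of them, going from the gas phase to a conductor-like polarizable continuum model of acetonitrile at B3LYP-D3(BJ)/def2-SVP, in electronic energy, lowers the barrier, counted from the reactant at its lowest located minimum, by 1.3 kcal/mol. With the second, going from the gas phase to the SMD (solvation model based on density) continuum model of acetonitrile at B3LYP-D3(BJ)/def2-SVP, in electronic energy, lowers the barrier, counted from the reactant at its lowest located minimum, by 1.8 kcal/mol. And with the third, going from the gas phase to a conductor-like polarizable continuum model of toluene at B3LYP-D3(BJ)/def2-SVP, in electronic energy, moves the barrier, counted from the reactant at its lowest located minimum, by 0.7 kcal/mol, which counts as about the same.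

Where does the step lead?

The path ends in a 1.3 kcal/mol reaction energy in electronic energy between the minima at the two ends of the path at B3LYP-D3(BJ)/def2-SVP in the gas phase.

The same path carries a 1.7 kcal/mol reaction energy in electronic energy between the minima at the two ends of the path at ωB97M-V/def2-TZVP//B3LYP-D3(BJ)/def2-SVP in the gas phase.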